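Start with the groups on the reacting atoms in `[H]/N=C/[NH:3][CH:6]=O>>[H][H].[H]/N=C/[N:3]=[C:6]=O`. N3 is the centre of the molecule. It carries one hydrogen, H3, and it is bonded to two carbons: C6 and the carbon of the imine group. That imine group is a carbon double-bonded to a nitrogen that bears its own hydrogen. C6 is a formyl carbon, with a double bond to oxygen and one hydrogen, H6. So the drawing has a hydrogen at each end of the N3-C6 bond, one on nitrogen and one on carbon.

Now compare the two sides of the arrow. On the right, both of those hydrogens have left the heavy atoms and stand joined to each other as dihydrogen. What remains keeps the imine group on N3, and the chain from N3 through C6 to oxygen now has two double bonds in a row. Reading across, C6-H6 breaks, N3-H3 breaks and H3-H6 forms, while N3-C6 rises to a double bond. At the transition state the reacting atoms form a ring of four atoms.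

From the structures alone one would expect a hard step. The forecaster reasoned that two strong bonds must break at once while the new bond between the hydrogens would still be long. It thought the cost of this four-centre exchange would decide the height of the barrier. It expected a height typical for losing dihydrogen from a single molecule.

The sequence was the next thing to weigh. The forecaster thought the hydrogen on C6 would be the more hydridic one. It reasoned that C6-H6 should be weaker than N3-H3. It expected C6-H6 to stretch earlier along the path. N3-H3 was expected to lag. H3-H6 should form only once both hydrogens had moved off their atoms. The transition state should lie near the middle of the path, with both breaking bonds stretched. The forecaster concluded that the whole change would run in a single concerted stage.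

Now to the calculation. The level is B3LYP-D3(BJ)/def2-SVP in the gas phase and the energies are given in electronic energy, unless something else is named; a barrier is counted from the minimum at the reactant end of the path. In what follows, by bond order is meant the Wiberg bond order in the IAO basis.

Three bonds are worth watching along the path: the two that hold the hydrogens to the heavy atoms, and the one between the hydrogens. Here is a stop on the climb. 21% into the stretch of the path in which the bonds change, the electronic energy at B3LYP-D3(BJ)/def2-SVP in the gas phase stands at 71.6 kcal/mol above the minimum at the reactant end of the path; H3-H6 is 1.24 Å long (bond order 0.10), C6-H6 is 1.37 Å long (0.66), N3-H3 is 1.20 Å long (0.65).

Where does the top of the climb lie? The transition state lies at 42% of the stretch of the path in which the bonds change. What do the same three bonds look like up there? 42% into the stretch of the path in which the bonds change, the electronic energy at B3LYP-D3(BJ)/def2-SVP in the gas phase stands at 86.7 kcal/mol above the minimum at the reactant end of the path; H3-H6 is 1.00 Å long (bond order 0.35), C6-H6 is 1.49 Å long (0.38), N3-H3 is 1.40 Å long (0.32). The blind forecast that the transition state would be central holds: judged by how far the bond changes have come, the transition state is central.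

How high is that top? The calculation gives a barrier in electronic energy above the minimum at the reactant end of the path at B3LYP-D3(BJ)/def2-SVP in the gas phase that comes to 86.7 kcal/mol. Right beside it stands a barrier in electronic energy above the minimum at the reactant end of the path at ωB97M-V/def2-TZVP//B3LYP-D3(BJ)/def2-SVP in the gas phase that comes to 89.0 kcal/mol. The blind forecast of 76.0 kcal/mol for the barrier in electronic energy above the minimum at the reactant end of the path at B3LYP-D3(BJ)/def2-SVP in the gas phase came out 10.7 kcal/mol too low.

Do the bonds change together or one after the other? Take the two bonds that break. Along the path N3-H3 and C6-H6 change together. N3-H3 is half changed at 34% of the stretch of the path in which the bonds change, and C6-H6 is half changed at 37% of that stretch. As to the sequence involving the new bond, the blind forecast that C6-H6 would change before H3-H6 along the path has the numbers leaning in its favour: they put C6-H6 ahead, though not by enough on every measure for a firm call. The forecast that the path would run in one stage holds: the path has a single stage.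

Now go past the top and look at the same three bonds once more. 92% into the stretch of the path in which the bonds change, the electronic energy at B3LYP-D3(BJ)/def2-SVP in the gas phase stands at 56.9 kcal/mol above the minimum at the reactant end of the path; H3-H6 is 0.77 Å long (bond order 0.86), C6-H6 is 1.93 Å long (0.04), N3-H3 is 1.87 Å long (0.02). At 92% of that stretch the path is not yet at its end: the energy there lies 26.5 kcal/mol above the minimum at the product end of the path. The reaction as a whole carries a 30.4 kcal/mol reaction energy in electronic energy between the minima at the two ends of the path at B3LYP-D3(BJ)/def2-SVP in the gas phase.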